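Both reactions start from the diene `[CH2:5]=[CH:9]/[CH:8]=[CH:6]/Cl`, whose chlorine sits on C6 and whose methylene end is C5. Its partner is an unsaturated aldehyde, `O=C/[CH:7]=[CH:2]/C(F)(F)F` in the trifluoromethyl member and `O=C/[CH:7]=[CH:2]/c1ccco1` in the 2-furyl member. In each partner the aldehyde group sits on C7 and the varied group sits on C2. Two bonds form, C5-C2 and C6-C7, and the drawn product carries a ring of six carbons. Along the way C9-C8 rises to a double bond, while C5-C9, C8-C6 and C2-C7 each drop to a single bond. The one change between the members stands on C2, an atom that gains a bond.

From the structures one would expect the addition to be governed by how electron poor the double bond of the aldehyde partner is. The forecaster reasoned that the trifluoromethyl group would reinforce the pull of the aldehyde group and make C2 a good site for the incoming C5. The forecaster reasoned that the 2-furyl ring would push density back into the double bond. The forecaster argued that forming the bond at C2 would break the conjugation of that ring. The forecaster concluded that the trifluoromethyl member would have the lower barrier by a stated gap.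

Barriers are counted from the separated molecules; unless something else is named they are given in electronic energy, in the gas phase, at ωB97M-V/def2-TZVP//B3LYP-D3(BJ)/def2-SVP. The blind forecast that the trifluoromethyl member would have the lower barrier holds: the barrier in electronic energy above the separated molecules at ωB97M-V/def2-TZVP//B3LYP-D3(BJ)/def2-SVP in the gas phase for the 2-furyl member, 18.0 kcal/mol, is higher than that for the trifluoromethyl member, 13.3 kcal/mol. On the size of the gap, the blind forecast of 3.0 kcal/mol for the gap by which the trifluoromethyl member would lie below the other, both barriers taken in electronic energy above the separated molecules at ωB97M-V/def2-TZVP//B3LYP-D3(BJ)/def2-SVP in the gas phase, came out 1.7 kcal/mol too small, which counts as a hit. From one member to the other, the barrier in electronic energy above the separated molecules at ωB97M-V/def2-TZVP//B3LYP-D3(BJ)/def2-SVP in the gas phase of the 2-furyl member lies 4.7 kcal/mol above that of the trifluoromethyl member.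

The group stands on C2. The bond to ask about next is C5-C2, which closes on that atom. In the calculation, C5-C2 at the transition state of the trifluoromethyl member, 2.10 Å, and that bond at the transition state of the 2-furyl member, 2.12 Å, are about the same. The other forming bond is C6-C7, at the carbon that bears the aldehyde group. In the optimised structures, C6-C7 at the transition state of the trifluoromethyl member, 2.51 Å, is longer than that bond at the transition state of the 2-furyl member, 2.30 Å. Each transition state can also be read on its own: C5-C2 at the transition state of the trifluoromethyl member, 2.10 Å, is shorter than C6-C7, 2.51 Å, and C6-C7 at the transition state of the 2-furyl member, 2.30 Å, is longer than C5-C2, 2.12 Å.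

The bond orders are of Wiberg's kind, in the IAO basis, at B3LYP-D3(BJ)/def2-SVP. On that scale, the two forming bonds have made 32% of their change in bond order on average at the transition state of the trifluoromethyl member, while the two forming bonds have made 37% of their change in bond order on average at the transition state of the 2-furyl member. At the transition state of the trifluoromethyl member, C6-C7 is less advanced than C5-C2. How evenly the two bonds change is given by the synchronicity: the synchronicity at the transition state of the trifluoromethyl member, 0.64, is smaller than that at the transition state of the 2-furyl member, 0.82. Both members also have a place on the path, and the transition state is early in both members.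

The step ends in the ring product of each member, and the reaction energy in electronic energy between the separate, relaxed molecules of the two sides at ωB97M-V/def2-TZVP//B3LYP-D3(BJ)/def2-SVP in the gas phase for the trifluoromethyl member, -48.2 kcal/mol, is lower than that for the 2-furyl member, -40.4 kcal/mol. A second pair of barriers comes with the same structures: the barrier in electronic energy above the separated molecules at B3LYP-D3(BJ)/def2-SVP in the gas phase for the 2-furyl member, 12.3 kcal/mol, is higher than that for the trifluoromethyl member, 5.2 kcal/mol.

Which distance at the transition state goes with the barrier in this pair?

In this pair the lower barrier in electronic energy above the separated molecules at ωB97M-V/def2-TZVP//B3LYP-D3(BJ)/def2-SVP in the gas phase goes with the longer C6-C7 distance at the transition state.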